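Look at the reaction as drawn, and start with what you can read off it: `c1coc([C:2]([CH:7]=[CH2:6])=[O:3])c1.C1C[CH:1]=[CH:9]O1>>c1coc([C:2]2=[CH:7][CH2:6][C@@H:1]3CCO[C@@H:9]3[O:3]2)c1`. What sits on the reacting atoms of the left-hand molecule, `[CH2:6]=[CH:7][C:2](=[O:3])c1ccco1`? C2 carries the furan ring and the carbonyl oxygen O3, and its third neighbour is C7, doubly bonded to the methylene end C6. And on its partner, `[CH:1]1=[CH:9]OCC1`? The double bond C1-C9 stands in a five-membered ring: C9 carries the ring oxygen, and C1 carries a ring methylene group. As drawn, from left to right, this step is a hetero-Diels-Alder reaction of a heterodiene with an alkene.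

What do you have on the product side, `[CH:7]1=[C:2](c2ccco2)[O:3][C@H:9]2OCC[C@H:1]2[CH2:6]1`? It holds two rings fused along C1-C9: the five-membered ring of the partner and a new six-membered ring made up of O3, C2, C7, C6, C1 and C9. Which bonds are new? C6-C1 forms, and O3-C9 forms. Which are gone? No pair of bonded atoms comes apart; what is lost is double bonds. C2-O3 drops to a single bond, C6-C7 drops to a single bond and C1-C9 drops to a single bond, while C7-C2 rises to a double bond. And the reacting atoms? C9 now carries two oxygens, O3 and the ring oxygen, C6 is a ring methylene group bonded to C1, and C1 and C9 are drawn as stereocentres.

The comparison is of electronic energies in the gas phase; the two levels differ in how the energy is computed, not in the structures: the geometries are those of B3LYP-D3(BJ)/def2-SVP; reaction energies are differences between the separate, relaxed molecules of the two sides. For this step the calculation gives a reaction energy of -34.4 kcal/mol at B3LYP-D3(BJ)/def2-SVP and of -26.9 kcal/mol at B3LYP-D3(BJ)/def2-TZVP: the reaction energy shifts by +7.5 kcal/mol. In this class, with 174 steps counted, the same change of level shifts the reaction energy by +7.1 kcal/mol in the median, by +6.6 kcal/mol to +7.9 kcal/mol in eight of ten; among those counted, this step lies inside that span. Given a further step of the class, the estimate of the reaction energy at B3LYP-D3(BJ)/def2-TZVP is the value at B3LYP-D3(BJ)/def2-SVP plus 7.1 kcal/mol, usually to within 0.8 kcal/mol (how far that span reaches from its median); it is the shift's spread that the margin measures: how near either level comes to the true value is another matter. Worked on this step, -34.4 kcal/mol plus 7.1 kcal/mol makes -27.3 kcal/mol; the calculation at B3LYP-D3(BJ)/def2-TZVP has -26.9 kcal/mol; the difference, 0.4 kcal/mol, is inside the margin.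

How often such an estimate holds was counted on some computed cases of the class; for further cases it may hold less often.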